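`CCC[C:9]#[N+:7][CH-:2][C:3]1=[C:6]([CH3:10])CCC1>>CCC/[CH:9]=[N:7]/[CH:2]=[C:3]1/CCC[C:6]1=[CH2:10]`

`N#C[C:9]#[N+:7][CH-:2][C:3]1=[C:6]([CH3:10])CCC1>>N#C/[CH:9]=[N:7]/[CH:2]=[C:3]1/CCC[C:6]1=[CH2:10]`

The two reactions drawn here belong to one class: read from left to right, each is a [1,6] shift of hydrogen from a methyl group, cis to the dipole on the far carbon of the vinyl group, to the nitrile carbon of a C-vinyl nitrile ylide, giving a 2-azatriene.

The single change between the two structures lies on C9: the propyl member carries a propyl group there, the cyano member a cyano group. In each reactant, C9 is the nitrile carbon, triply bonded to N7, which bears the formal positive charge. N7 is joined to C2, a carbon with one hydrogen and the formal negative charge. C2 is attached to C3, a member of a five-membered carbon ring, and C3 is doubly bonded to its ring neighbour C6. C6 carries the methyl group whose carbon is C10, and H10 is one of the hydrogens on C10. The account of the bonds is common to both members: the H10-C10 bond breaks and the H10-C9 bond forms. C10-C6 rises to a double bond, C6-C3 drops to a single bond, and C3-C2 rises to a double bond. C9 is thus itself a reacting atom, and the changed group stands directly on the atom that gains the bond to the former H10. In each product the five-membered ring is intact, C10 is a methylene end on C6, and double bonds alternate along the chain from C10 through C6, C3, C2 and N7 to C9.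

Both levels use one set of geometries, optimised at B3LYP-D3(BJ)/def2-SVP; a gap is called only where it is larger than 1.0 kcal/mol; the kind of energy and the medium stay the same throughout: electronic energy, in the gas phase; for either member a barrier is the height above the reactant at its lowest located minimum.

For the propyl member the barrier at B3LYP-D3(BJ)/def2-SVP is 14.1 kcal/mol, for the cyano member it is 16.6 kcal/mol; the gap is 2.5 kcal/mol, and the lower barrier is the propyl member's.

At B3LYP-D3(BJ)/def2-TZVP the calculation gives 15.8 kcal/mol for the propyl member and 17.7 kcal/mol for the cyano member, a gap of 1.9 kcal/mol with the propyl member as the lower.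

The propyl member's barrier moves by +1.7 kcal/mol from B3LYP-D3(BJ)/def2-SVP to B3LYP-D3(BJ)/def2-TZVP, the cyano member's by +1.1 kcal/mol; the gap between the two, counted as the cyano member's barrier less the propyl member's, changes from +2.5 kcal/mol to +1.9 kcal/mol, by 0.6 kcal/mol.

Over 123 counted pairs, made of 113 reactions of this class, a gap moves by 0.3 kcal/mol in the median where a barrier moves by 1.3 kcal/mol (sizes alone), and by 0.6 kcal/mol or less in eight pairs of ten; taken over the 40 pairs whose gap is called at B3LYP-D3(BJ)/def2-SVP: the same order at B3LYP-D3(BJ)/def2-TZVP in 31, the other order in none, too close to call in 9; this pair is one of those counted.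

For a further pair of this class, the estimate of the gap at B3LYP-D3(BJ)/def2-TZVP is the gap at B3LYP-D3(BJ)/def2-SVP, to within 0.6 kcal/mol in eight cases of ten; a single barrier is another matter: its median move, 1.3 kcal/mol, is at least twice the gap's, 0.3 kcal/mol; the 0.6 kcal/mol comes from the spread of the gaps' moves and says nothing of the error of either level.

With 0.6 kcal/mol, the move of this pair's gap lies within the allowance of 0.6 kcal/mol; the order of the two holds, with the propyl member the lower at B3LYP-D3(BJ)/def2-SVP as at B3LYP-D3(BJ)/def2-TZVP.

How often such an estimate holds was counted on some computed cases of the class; for further cases it may hold less often.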